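In `C[C:7]1=N[CH:3]=[N:2][C:9]1=O>>C[C:7]1=N[CH:3]1[N:2]=[C:9]=O`, C7-C3 forms. C9-C7 breaks. Steps of two public data sets, computed anew, with the same pattern of forming, breaking and order-changing bonds between the same elements make up its class.

The reactant is a neutral five-membered ring of three carbons and two nitrogens, with no formal charges as drawn. Take it atom by atom, starting at C7. C7 carries a methyl group and a double bond to the unlabelled ring nitrogen. That nitrogen is joined by a single bond to C3. C3 carries one hydrogen and a double bond to N2. N2 is joined by a single bond to C9. C9 is a carbonyl carbon: it carries a double bond to oxygen and is joined by a single bond back to C7. The ring has no other substituents.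

Two further bonds change their order in the same step. C9-N2 rises to a double bond, and C3-N2 drops to a single bond. The methyl group stays on C7, the hydrogen stays on C3, and the oxygen stays on C9. The unlabelled nitrogen keeps its double bond to C7 and its single bond to C3, as drawn on both sides. At the saddle point, the reacting atoms C7, C3, N2 and C9 form a ring of four atoms.

The product has a new three-membered ring made of C7, C3 and the unlabelled nitrogen. C3 now bears N2 as a substituent, and N2 and C9 form the new isocyanate group, with C9 doubly bonded to both N2 and oxygen.

Counted from the minimum at the reactant end of the path: electronic energies, gas phase, geometries from B3LYP-D3(BJ)/def2-SVP throughout. +0.4 kcal/mol: by so much this step's barrier moves from B3LYP/def2-SVP, 67.8 kcal/mol, to B3LYP-D3(BJ)/def2-SVP, 68.2 kcal/mol. Among the 135 steps of its class computed alike the median move is -0.6 kcal/mol; between -1.4 kcal/mol and +0.3 kcal/mol lie eight of ten: this step lies over the upper end of that span. For a next step of this class computed alike: add the class's median to the barrier at B3LYP/def2-SVP and allow for 0.9 kcal/mol: in eight of ten or more of these steps the sum lay that near the barrier at B3LYP-D3(BJ)/def2-SVP. This step's own sum, 67.2 kcal/mol, misses its barrier at B3LYP-D3(BJ)/def2-SVP by 1.0 kcal/mol: more than the allowance; taken as it is, the barrier at B3LYP/def2-SVP misses that at B3LYP-D3(BJ)/def2-SVP by 0.4 kcal/mol; this step is itself among the 135 steps counted.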